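`[CH:4]#[N+:3][NH-:5].CC(C)/[CH:1]=[CH:8]/C`

The bonds to make are C4-C1 and N5-C8, in `[CH:4]#[N+:3][NH-:5].CC(C)/[CH:1]=[CH:8]/C>>CC(C)[C@@H:1]1[CH:4]=[N:3][NH:5][C@H:8]1C`. No bond breaks as drawn, and no atom leaves either molecule.

As drawn, from left to right, this step is a 1,3-dipolar cycloaddition of a nitrile imine to an alkene.

Reading the small molecule atom by atom: `[CH:4]#[N+:3][NH-:5]` is a chain of three heavy atoms, C4, N3 and N5. C4 carries one hydrogen, and its only other bond is the triple bond to N3. N3 has no hydrogen; it carries the formal plus charge and a single bond onward to N5. N5 carries one hydrogen and the formal minus charge. Neither end of the chain has any substituent beyond that one hydrogen, and the two ends, C4 and N5, are the atoms that take on new partners.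

The alkene is `CC(C)/[CH:1]=[CH:8]/C`. C1 and C8 are joined by a double bond, the only multiple bond in this molecule. C1 carries one hydrogen and an isopropyl group; C8 carries one hydrogen and a methyl group. These two groups are drawn trans across the double bond, so the two alkene carbons are unlike.

The pairing as drawn: C4 bonds to C1, the carbon with the isopropyl group, and N5 bonds to C8, the carbon with the methyl group. C1-C8 drops to a single bond. C4-N3 is triple on the left of the arrow and double on the right. The nitrogen-nitrogen bond is drawn single on both sides.

The product is `CC(C)[C@@H:1]1[CH:4]=[N:3][NH:5][C@H:8]1C`. New in it is a five-membered ring of C1, C4, N3, N5 and C8, closed by C4-C1 and N5-C8. C4 bears its hydrogen and a double bond to N3, N5 bears its hydrogen, the formal charges are gone, and C1 and C8 are now stereocentres, with the isopropyl group on C1 and the methyl group on C8.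

In this class two molecules meet at the saddle point; level, geometries and harmonic frequencies: B3LYP-D3(BJ)/def2-SVP, gas phase; both barriers count from the separated molecules.

Added here is the change in zero-point energy, the energy that a molecule's vibrations keep even at absolute zero.

The barrier goes from 6.2 kcal/mol in electronic energy to 7.7 kcal/mol with zero-point energy: by +1.5 kcal/mol.

176 reactions counted for the class: a median correction of +1.4 kcal/mol, four in five between +0.8 kcal/mol and +1.6 kcal/mol.

A margin of 0.6 kcal/mol around the electronic barrier plus 1.4 kcal/mol took in at least four in five of these reactions: keep it for a further reaction.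

Here: 6.2 kcal/mol plus 1.4 kcal/mol makes 7.6 kcal/mol, against 7.7 kcal/mol computed: 0.1 kcal/mol apart, inside the margin.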